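`C[C:1](C)=[N+:5]=[N-:7].C[C:4](C)=[CH:6]CC#N`

The question is what exchanging the cyanomethyl group on C6 for a cyclopropyl ring does to the barrier and the transition state of a diazo cycloaddition. The reaction of the cyanomethyl member is drawn as `C[C:1](C)=[N+:5]=[N-:7].C[C:4](C)=[CH:6]CC#N>>C[C:1]1(C)[N:5]=[N:7][C:4](C)(C)[CH:6]1CC#N`. The diazo partner `C[C:1](C)=[N+:5]=[N-:7]` is common to both members: C1 carries two methyl groups, and N7 is the terminal nitrogen. In the alkene `C[C:4](C)=[CH:6]CC#N`, C4 carries two methyl groups, while C6 carries one hydrogen and the cyanomethyl group. In `C[C:4](C)=[CH:6]C1CC1`, C6 carries a cyclopropyl ring in its place. The varied group therefore sits directly on an atom that gains a bond, and C4 stands next to it. Two bonds form, C1-C6 and N7-C4, and these close a five-membered ring.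

The forecaster reasoned that this diazo compound would pass electron density into the alkene. It expected the cyanomethyl group to pull inductively through its methylene spacer and make C6 a better acceptor for C1. It expected the cyclopropyl ring to donate into the double bond and make C6 a poorer acceptor. A ring directly on C6 should also be broader than a methylene chain at the approach of C1. The forecaster concluded that both effects would give the cyanomethyl member the lower barrier, and it guessed a definite gap between the two.

What follows is electronic energy at ωB97M-V/def2-TZVP on geometries from B3LYP-D3(BJ)/def2-SVP in the gas phase, with each barrier counted from the separated molecules, wherever nothing else is named. On the direction of the effect, the blind forecast that the cyanomethyl member would have the lower barrier holds: the barrier in electronic energy above the separated molecules at ωB97M-V/def2-TZVP//B3LYP-D3(BJ)/def2-SVP in the gas phase for the cyanomethyl member, 12.4 kcal/mol, is lower than that for the cyclopropyl member, 14.8 kcal/mol. As for its size, the blind forecast of 2.0 kcal/mol for the gap by which the cyanomethyl member would lie below the other, both barriers taken in electronic energy above the separated molecules at ωB97M-V/def2-TZVP//B3LYP-D3(BJ)/def2-SVP in the gas phase, came out 0.4 kcal/mol too small, which counts as a hit. Across the pair, the barrier in electronic energy above the separated molecules at ωB97M-V/def2-TZVP//B3LYP-D3(BJ)/def2-SVP in the gas phase of the cyclopropyl member lies 2.4 kcal/mol above that of the cyanomethyl member.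

The transition states come next. By bond order is meant the Wiberg bond order in the IAO basis, at B3LYP-D3(BJ)/def2-SVP. The varied group stands on C6. The bond to ask about is C1-C6, and then N7-C4. C1-C6 and N7-C4 are about equally far along at the transition state of the cyanomethyl member, and at the transition state of the cyclopropyl member, C1-C6 and N7-C4 are about equally far along. In the comparison of the two structures, the two members are about the same in the C1-C6 distance, the N7-C4 distance, the mean share of their change in bond order that the two forming bonds have made and the synchronicity, all at the transition state. On the position along the path, the transition state is early in both members.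

The step ends at `CC1(C)N=NC(C)(C)C1CC#N` and `CC1(C)N=NC(C)(C)C1C1CC1`. For these two products, the reaction energy in electronic energy between the separate, relaxed molecules of the two sides at ωB97M-V/def2-TZVP//B3LYP-D3(BJ)/def2-SVP in the gas phase for the cyanomethyl member, -43.9 kcal/mol, and that for the cyclopropyl member, -43.5 kcal/mol, are about the same. At the level of the geometries, the barrier in electronic energy above the separated molecules at B3LYP-D3(BJ)/def2-SVP in the gas phase for the cyanomethyl member, 9.0 kcal/mol, is lower than that for the cyclopropyl member, 11.8 kcal/mol.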